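`[CH2:6]=[N+:9]=[N-:8].COC(=O)[C:7](CO)=[CH2:4]`

Let us put the bonds on the board. C6-C4 forms, and N8-C7 forms. These two new bonds join `[CH2:6]=[N+:9]=[N-:8]` to `COC(=O)[C:7](CO)=[CH2:4]`. In the alkene partner, C4-C7 drops to a single bond. In the diazo partner, C6-N9 drops to a single bond, and the nitrogen pair ends up as the double bond drawn in `COC(=O)[C@:7]1(CO)[N:8]=[N:9][CH2:6][CH2:4]1`.

We read the groups off the drawing. C7 bears the methyl ester group and the hydroxymethyl group, and it takes the terminal nitrogen N8. C4 is the bare methylene end of the alkene, and it takes the methylene carbon C6. In the product the carbon C7 is a stereocentre with four different neighbours.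

At the saddle point the reacting atoms C6, N9, N8, C7 and C4 form a ring of five atoms, and the ester carbonyl group is s-cis to the reacting C4-C7 double bond. The saddle point and the minima on both sides of it are optimised at B3LYP-D3(BJ)/def2-SVP in the gas phase. Every other level we look at today is a single point on those geometries.

Now we write our questions on the board. How high is the climb from the two separate molecules to this saddle point? And how far does that number differ when we keep the geometries and change only the level?

We need a convention for the energies: unless something else is named, an energy here is an electronic energy at B3LYP-D3(BJ)/def2-SVP in the gas phase, and a barrier is counted from the separated molecules.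

We take the shifts ahead of the barriers, and we begin by keeping the name of the functional and changing the basis set: in electronic energy in the gas phase, the change from B3LYP-D3(BJ)/def2-SVP to B3LYP-D3(BJ)/6-31G(d)//B3LYP-D3(BJ)/def2-SVP lowers the barrier, counted from the separated molecules, by 1.4 kcal/mol. Then we change both names at once, and here in electronic energy in the gas phase, the change from B3LYP-D3(BJ)/def2-SVP to ωB97X-D/6-311+G(d,p)//B3LYP-D3(BJ)/def2-SVP raises the barrier, counted from the separated molecules, by 2.8 kcal/mol.

With the shifts on the board we can write the climbs themselves beside them, in the same order of levels: on the geometries optimised at B3LYP-D3(BJ)/def2-SVP, the saddle point's and those of the minima on both sides, the barrier in electronic energy above the separated molecules in the gas phase comes to 6.7 kcal/mol at B3LYP-D3(BJ)/def2-SVP, 5.3 kcal/mol at B3LYP-D3(BJ)/6-31G(d) and 9.5 kcal/mol at ωB97X-D/6-311+G(d,p).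

What about the other side of the hill, the ring once it is closed? At the geometry's own level we find a reaction energy of -33.8 kcal/mol in electronic energy between the separate, relaxed molecules of the two sides at B3LYP-D3(BJ)/def2-SVP in the gas phase. The second level in our order yields a reaction energy of -37.5 kcal/mol in electronic energy between the separate, relaxed molecules of the two sides at B3LYP-D3(BJ)/6-31G(d)//B3LYP-D3(BJ)/def2-SVP in the gas phase. For the third we write down a reaction energy of -38.7 kcal/mol in electronic energy between the separate, relaxed molecules of the two sides at ωB97X-D/6-311+G(d,p)//B3LYP-D3(BJ)/def2-SVP in the gas phase.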